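Start with what sits on the reacting atoms, as drawn: `[CH2:2]=[N+:5]=[N-:7].CC/[CH:9]=[CH:4]/[N+](=O)[O-]>>CC[C@H:9]1[N:7]=[N:5][CH2:2][C@@H:4]1[N+](=O)[O-]`. The step drawn here, read from left to right, is a 1,3-dipolar cycloaddition of a diazo compound to an alkene.

What do you see on the left? One molecule is the diazo compound, a chain of three atoms: C2, N5 and N7. C2 is a methylene end with two hydrogens and no other substituent. N5, in the middle, carries a formal plus charge, and the terminal N7 carries a formal minus charge. C2-N5 and N5-N7 are both drawn as double bonds.

The other molecule is the alkene, with its double bond between C4 and C9. Each of these two carbons bears one hydrogen and one substituent. C4 bears the nitro group, and C9 bears an ethyl group. The two substituents are drawn trans, on opposite sides of the double bond.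

Which atom meets which? The labels tell you: the two ends of the diazo compound meet the two alkene carbons. C2 meets C4, and C2-C4 is a new bond. N7 meets C9, and N7-C9 is a new bond. Two bonds form, and each joins one molecule to the other.

What becomes of the double bonds? C4-C9 drops to a single bond, and C2-N5 drops to a single bond. N5-N7 is drawn as a double bond on both sides of the arrow.

What is new on the right? A five-membered ring closes, running through C2, C4, C9, N7 and N5. In it, C2 is a methylene between C4 and N5, C4 and C9 are stereocentres that keep the nitro and ethyl groups, and N5 and N7 carry no formal charge.

In this class two molecules meet at the saddle point; level, geometries and harmonic frequencies: B3LYP-D3(BJ)/def2-SVP; ideal gases, 298.15 K, 1 atm each; barriers count from the separated molecules. From electronic to Gibbs free energy a barrier adds three changes: zero-point energy, thermal enthalpy, and entropy times minus the temperature. A correction of +13.6 kcal/mol leads from 9.6 kcal/mol in electronic energy to 23.2 kcal/mol in free energy. By itself the entropy term is +12.5 kcal/mol: two molecules that moved freely are one unit at the saddle point, and that motion is now vibration. Four in five of 641 counted reactions of the class show a correction from +13.4 kcal/mol to +15.5 kcal/mol, median +14.4 kcal/mol; here it lies inside that range. What to try on a further reaction of the class: add 14.4 kcal/mol, allow a margin of 1.1 kcal/mol; at least four cases in five stayed inside that. For this reaction the sum is 24.0 kcal/mol, the computed barrier 23.2 kcal/mol: a gap of 0.8 kcal/mol, inside the margin.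

How often such an estimate holds was counted on some computed cases of the class; for further cases it may hold less often.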